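`C[C:9]#[N+:4][O-:8].CC(=O)[C:7]#[CH:5]`

Look at the ring of five atoms in which the bonds change: C9, N4 and O8 come from one molecule, C7 and C5 from the other. Here is the reaction as drawn, with those labels on the atoms: `C[C:9]#[N+:4][O-:8].CC(=O)[C:7]#[CH:5]>>CC(=O)[c:7]1[c:9](C)[n:4][o:8][cH:5]1`. The step drawn here, read from left to right, is a 1,3-dipolar cycloaddition of a nitrile oxide to an alkyne.

Take the nitrile oxide, `C[C:9]#[N+:4][O-:8]`. You have a methyl group on C9, a triple bond from C9 to N4, and a single bond from N4 to O8. N4 carries the positive formal charge and O8 the negative one. Now turn to the alkyne, `[CH:5]#[C:7]C(C)=O`. Its triple bond is C7-C5; C7 bears the acetyl group, and C5 bears a hydrogen. In the product, `CC(=O)[c:7]1[cH:5][o:8][n:4][c:9]1C`, these five atoms make up a ring, with the methyl group still on C9 and the acetyl group still on C7. Walk round that ring and you meet the two new bonds: C9-C7 forms, and O8-C5 forms. Notice the other ring bonds too: C9-N4 and C7-C5 are triple bonds on the left and ring bonds on the right, and N4-O8 is a single bond on the left and a ring bond on the right.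

Now follow the path with me. Unless the sentence names something else, read every energy as electronic energy at B3LYP-D3(BJ)/def2-SVP in the gas phase and every barrier as measured from the complex of the two partners. Also, the bond orders are of Wiberg's kind, in the IAO basis and the charges are IAO charges.

Keep your eye on C9-C7 and O8-C5 all the way along. The point at 2% of the stretch of the path in which the bonds change has an electronic energy at B3LYP-D3(BJ)/def2-SVP in the gas phase of 10.4 kcal/mol above the complex of the two partners, with 2.61 Å for C9-C7 (bond order 0.05), 2.42 Å for O8-C5 (0.09).

Where does the transition state lie? The transition state is reached at 28% of the stretch of the path in which the bonds change.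

How high does it stand? The calculation gives a barrier of 15.9 kcal/mol above the complex of the two partners, in electronic energy at B3LYP-D3(BJ)/def2-SVP in the gas phase. Beside that stands a barrier of 17.3 kcal/mol above the complex of the two partners, in electronic energy at ωB97M-V/def2-TZVP//B3LYP-D3(BJ)/def2-SVP in the gas phase.

And how far have the forming bonds changed at that point? At the transition state the two forming bonds stand, on average, at 20% of their change in bond order; under 40% counts as early and over 60% as late, so it is early; the per cent of the stretch measures something else, the place on the way. Along the path the bonds change in one stage.

What has become of C9-C7 and O8-C5 by the close of the stretch? The point at 99% of the stretch of the path in which the bonds change has an electronic energy at B3LYP-D3(BJ)/def2-SVP in the gas phase of 63.4 kcal/mol below the complex of the two partners, with 1.50 Å for C9-C7 (bond order 1.14), 1.42 Å for O8-C5 (1.11).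

The point at 99% of that stretch is not the path's end: its energy stands 13.2 kcal/mol above the minimum at the product end of the path. The step has a reaction energy that comes to -76.6 kcal/mol between the minima at the two ends of the path, in electronic energy at B3LYP-D3(BJ)/def2-SVP in the gas phase.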